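`C[C:8]#[CH:5].C1CCC([S:9][OH:7])C1`

The bonds to be made, C8-H7 and C5-S9, and the bond to be broken, O7-H7, can all be read from the reaction as drawn, `C[C:8]#[CH:5].C1CCC([S:9][OH:7])C1>>C/[CH:8]=[CH:5]/[S@:9](C1CCCC1)=[O:7]`. On the left stand two separate molecules. One carries the triple bond C8-C5, with a methyl group on C8 and a hydrogen on C5. The other carries a five-membered carbon ring on S9, and S9 is joined to O7, which bears H7. On the right stands one molecule, in which C8-C5 is drawn as a double bond. There C8 carries the former H7 beside its methyl group, C5 carries S9, and S9 keeps both O7 and the carbon ring, with S9-O7 now drawn as a double bond instead of a single one. As drawn, from left to right, this step is a syn addition of a sulfenic acid to an alkyne over five centres, giving the vinyl sulfoxide.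

How high does the saddle point of this step lie above the separated molecules? How far does that height depend on the level of theory? And what reaction energy does each level give? The saddle point and the minima on both sides were optimised at B3LYP-D3(BJ)/def2-SVP, and each other level discussed here is a single point on those geometries. The level is B3LYP-D3(BJ)/def2-SVP in the gas phase, the energies are given in electronic energy and a barrier is counted from the separated molecules, unless something else is named.

Two single-point levels stand beside the level of the geometries, and their shifts are the place to start. For the first of them, with B3LYP-D3(BJ)/def2-SVP as the reference, ωB97X-D/6-311+G(d,p)//B3LYP-D3(BJ)/def2-SVP gives a barrier, counted from the separated molecules, that is 8.4 kcal/mol higher, in electronic energy in the gas phase. Turning to the second basis set, with B3LYP-D3(BJ)/def2-SVP as the reference, ωB97X-D/def2-TZVP//B3LYP-D3(BJ)/def2-SVP gives a barrier, counted from the separated molecules, that is 5.5 kcal/mol higher, in electronic energy in the gas phase.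

What, then, are the barriers themselves? Level by level, on the geometries optimised at B3LYP-D3(BJ)/def2-SVP, the saddle point's and those of the minima on both sides, the barrier in electronic energy above the separated molecules in the gas phase comes to 11.1 kcal/mol at B3LYP-D3(BJ)/def2-SVP, 19.5 kcal/mol at ωB97X-D/6-311+G(d,p) and 16.6 kcal/mol at ωB97X-D/def2-TZVP.

The other end of the path remains, the product against the starting molecules. The level of the geometries yields a reaction energy that comes to -27.7 kcal/mol in electronic energy between the separate, relaxed molecules of the two sides at B3LYP-D3(BJ)/def2-SVP in the gas phase. The first single-point level yields a reaction energy that comes to -24.0 kcal/mol in electronic energy between the separate, relaxed molecules of the two sides at ωB97X-D/6-311+G(d,p)//B3LYP-D3(BJ)/def2-SVP in the gas phase. For the second, the calculation arrives at a reaction energy that comes to -32.6 kcal/mol in electronic energy between the separate, relaxed molecules of the two sides at ωB97X-D/def2-TZVP//B3LYP-D3(BJ)/def2-SVP in the gas phase.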